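`N#CC[N:9]=[N+:1]=[N-:3].O=C[CH:4]=[CH2:5]`

Look at the ring in which everything happens. Five atoms make it up: N9, N1 and N3 from the azide `N#CCN=[N+]=[N-]`, and C4 and C5 from the alkene end of `C=CC=O`. With the labels written in, the whole change is `N#CC[N:9]=[N+:1]=[N-:3].O=C[CH:4]=[CH2:5]>>N#CC[N:9]1[N:1]=[N:3][C@@H:4](C=O)[CH2:5]1`.

What do the drawings tell you? In the azide, N9 carries the cyanomethyl group, N1 is the central nitrogen with the formal positive charge, and N3 is the terminal nitrogen with the formal negative charge. In the other partner, C4 bears the aldehyde group and C5 is the methylene end. Two bonds form: N9-C5 is a new bond, and N3-C4 is a new bond. Within the old skeletons, N9-N1 drops to a single bond and C5-C4 drops to a single bond. The product `N#CCN1C[C@H](C=O)N=N1` is a five-membered ring with one nitrogen-nitrogen double bond left in it, and the formal charges are gone. At the transition state, the aldehyde's carbonyl group is s-cis to the reacting C5-C4 double bond.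

So here are the questions for you. Where on the path does the transition state lie? How high is it? And how do the two new bonds stand at each place we stop?

Two conventions come in at this point, and then we walk. For energies: unless something else is named, an energy here is an electronic energy at B3LYP-D3(BJ)/def2-SVP in the gas phase, and a barrier is counted from the complex of the two partners. For the bonds: by bond order is meant the Wiberg bond order in the IAO basis, by charge the IAO charge.

Our opening stop is on the reactant side of the path. Keep your eye on the two gaps, nitrogen to carbon, at either end of the azide, and on the energy that goes with them: at 27% of the stretch of the path in which the bonds change the electronic energy at B3LYP-D3(BJ)/def2-SVP in the gas phase is 14.1 kcal/mol above the complex of the two partners, with N9-C5 at 2.21 Å (bond order 0.21), N3-C4 at 2.50 Å (0.12).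

Where is the top? In the calculation, the transition state comes at 44% of the stretch of the path in which the bonds change. How does that place count? Here, judged by how far the bond changes have come, the transition state is early. And how high is it? The path's own summit is a 16.9 kcal/mol barrier in electronic energy above the complex of the two partners at B3LYP-D3(BJ)/def2-SVP in the gas phase. On the same geometry, the second method yields a 20.2 kcal/mol barrier in electronic energy above the complex of the two partners at ωB97M-V/def2-TZVP//B3LYP-D3(BJ)/def2-SVP in the gas phase.

Is there a resting place or a second hump anywhere along the way? The computed profile settles that: the path has a single stage.

Now to the pace of each new bond. You can ask of each where its own midpoint falls. For the bond at the methylene end, N9-C5 reaches half of its change at 49% of the stretch of the path in which the bonds change. For the bond at the carbon that bears the aldehyde group, N3-C4 reaches half of its change at 61% of that stretch.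

One more stop, on the product side of the summit. Look again at the same two gaps and their bond orders, and read the energy beside them: at 50% of the stretch of the path in which the bonds change the electronic energy at B3LYP-D3(BJ)/def2-SVP in the gas phase is 16.3 kcal/mol above the complex of the two partners, with N9-C5 at 1.93 Å (bond order 0.50), N3-C4 at 2.24 Å (0.36).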